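In `C1C[C:9]([CH:5]=[CH2:1])=[CH:8]C1.COC[CH:6]=[S:2]>>COC[C@@H:6]1[C@H:8]2CCC[C:9]2=[CH:5][CH2:1][S:2]1` two bonds have to be made, C8-C6 and C1-S2; what has to be broken is the second link of a double bond at C6-S2, C8-C9 and C5-C1, each of which drops to a single bond, while C9-C5 rises to a double bond. The step drawn here, read from left to right, is a hetero-Diels-Alder reaction of a diene with a thiocarbonyl compound.

What does the diene bring? It is a cyclopentene, a ring of five carbons with C8 and C9 as its alkene carbons. C9 bears a vinyl group made up of C5 and C1, with C1 as a methylene end, and C8 carries one hydrogen.

And its partner? It is a thioaldehyde: C6 carries S2, one hydrogen and a methoxymethyl group.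

What stands on the other side? One bicyclic molecule, with a new six-membered ring of S2, C1, C5, C9, C8 and C6 that shares C8 and C9 with the five-membered carbon ring. In it S2 lies between C1 and C6 as a sulfide, and C6 and C8 are stereocentres, each with one hydrogen, drawn in one relative configuration.

Both levels are run on one set of geometries, from B3LYP-D3(BJ)/def2-SVP; reaction energies are differences between the separate, relaxed molecules of the two sides; electronic energies in the gas phase are used throughout. For this step the calculation gives a reaction energy of -42.3 kcal/mol at B3LYP-D3(BJ)/def2-SVP and of -44.1 kcal/mol at ωB97M-V/def2-TZVP: the reaction energy shifts by -1.8 kcal/mol. Within the class, over 160 counted steps, the shift has its median at -3.8 kcal/mol; -5.9 kcal/mol to -1.6 kcal/mol holds eight of ten; not among those counted, this step lies inside that span. For a further step of this class, take 3.8 kcal/mol off the value at B3LYP-D3(BJ)/def2-SVP, and the result estimates that step's reaction energy at ωB97M-V/def2-TZVP, with a margin of 2.2 kcal/mol, that span's farthest reach from its median; what the margin covers is the shift's spread among the counted steps, not the error of either level; a margin of more than half the median (2.2 kcal/mol on 3.8 kcal/mol) leaves the sign of the shift settled in eight cases of ten and its size open between -5.9 kcal/mol and -1.6 kcal/mol: what carries over is which way, not how far. For this step the rule yields -42.3 kcal/mol less 3.8 kcal/mol, that is -46.1 kcal/mol, where ωB97M-V/def2-TZVP gives -44.1 kcal/mol; the difference, 2.0 kcal/mol, is inside the margin; the rule aside, only 1.8 kcal/mol separates the value at B3LYP-D3(BJ)/def2-SVP from the value at ωB97M-V/def2-TZVP: the estimate lies further off than that.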